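Note to self, the step as drawn: `Fc1cccc(-c2cc[c:8]([N+:6]#[C-:5])cc2)c1>>Fc1cccc(-c2cc[c:8]([C:5]#[N:6])cc2)c1`.

Groups at the reacting atoms. C8 is a carbon of a benzene ring, and in the reactant it carries N6, the nitrogen of the isocyano group, with C5 as the terminal carbon beyond it. N6 bears the formal plus charge and C5 the formal minus charge. The two ring carbons next to C8 each carry one hydrogen, so neither neighbour has a substituent. Para to C8, this ring carries a second benzene ring, and that second ring has one fluorine, meta to the link between the two rings. The fluorine and the second ring are bonded directly to none of C8, N6 and C5.

As drawn, from left to right, this step is a rearrangement of an isocyanide to a nitrile.

Now the two sides against each other. Every atom of the reactant turns up again in the product, so the two molecules are isomers. The fluorine, the link between the rings and all the ring hydrogens stand in the same places on both sides, and the whole change is confined to C8, C5 and N6. In the product, C8 carries C5, and N6 is the terminal nitrogen of the cyano group, with no substituent of its own. The formal charges of the reactant are gone from the drawing. The two-atom unit is attached to the ring by its nitrogen end on the left and by its carbon end on the right. Its carbon and nitrogen are joined by a triple bond in both drawings, and I give that bond no word of change.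

So the bookkeeping is short: one bond forms and one breaks. C8-C5 forms, and C8-N6 breaks. Both of these bonds end at C8, which stays in its ring throughout, so C8 is the atom they share. Mental picture to keep: same ring carbon, same two-atom unit, opposite end attached.

A bond's progress is the share made of its change in Wiberg bond order from end to end of the path; the energies, electronic, in the gas phase, at B3LYP-D3(BJ)/def2-SVP, count from the minimum at the reactant end of the path. The step has a barrier of 42.0 kcal/mol and a reaction energy of -19.3 kcal/mol. At the saddle point C8-C5 measures 1.63 Å (bond order 0.69) and C8-N6 measures 1.79 Å (bond order 0.45). There the two forming and breaking bonds have come 61% of their way on the mean; in its class, 195 steps computed alike, the median is 61% and eight of ten lie between 53% and 62%: this step lies at that median. Three classes computed alike, in the order of their median reaction energies, each with that median and with the median of how far the bonds have come at its saddle points: 118 steps of the kind a 1,3-dipolar cycloaddition of a nitrile oxide to an alkyne: -76.2 kcal/mol, 18%; this step's own class, 195 steps: -19.3 kcal/mol, 61%; 58 steps of the kind a 1,5-electrocyclisation of a vinyldiazo compound to a 3H-pyrazole: -2.4 kcal/mol, 41%. Within 8 points of the median of this step's class: there lie eight of ten or more of its steps, and so much a next step of the class has to allow for. At the more reliable ωB97M-V/def2-TZVP the median reaction energy for the 1,5-electrocyclisation of a vinyldiazo compound to a 3H-pyrazole would be about -9 kcal/mol in place of -2.4 kcal/mol.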